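You ask: how high is the barrier of this step, when one saddle point can be quoted as several numbers? Let us take it slowly, and look first at the drawing: `FC(F)(F)c1ccc(-[c:11]2[n:10][n:3][cH:6][n:1][n:2]2)cc1.CO[C:9]#[CH:4]>>CO[C:9]1=[CH:4][C@@H:6]2[N:3]=[N:10][C@@:11]1(c1ccc(C(F)(F)F)cc1)[N:2]=[N:1]2`. The first molecule is a six-membered ring with four nitrogen atoms. C11 carries the aryl ring with its trifluoromethyl group, and C6 carries a hydrogen. N10 and N2 are the neighbours of C11, while N3 and N1 are the neighbours of C6. The other molecule is an alkyne, where C9 carries the methoxy group and C4 a hydrogen. Two bonds form, C11-C9 and C6-C4. C9-C4 drops to a double bond, and N2-N1 and N10-N3 each rise to a double bond.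

The step drawn here, read from left to right, is a Diels-Alder reaction of an azine with an alkyne.

The forecaster reasoned that the ring was very electron poor and that the aryl group pulled further density out of it. The forecaster reasoned that the methoxy group would push density toward C4. It expected a barrier below that of an unactivated alkyne on an unsubstituted ring. It argued that the alkyne must bend and the ring must distort, and that these costs would keep a real barrier in place. The forecaster reasoned that two strong new bonds would replace one bond of the alkyne and the weak delocalisation of the ring, so the step should run clearly downhill. It expected the new bicycle to temper that gain.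

Now for the numbers, and first the convention: here the level is ωB97M-V/def2-TZVP//B3LYP-D3(BJ)/def2-SVP in the gas phase, energies are told in electronic energy and a barrier is measured from the separated molecules, save where something else is named. The calculation places the saddle point at a 16.0 kcal/mol barrier above the separated molecules, in electronic energy at ωB97M-V/def2-TZVP//B3LYP-D3(BJ)/def2-SVP in the gas phase. As for the height of that saddle point, the blind forecast of 18.0 kcal/mol for the barrier in electronic energy above the separated molecules at ωB97M-V/def2-TZVP//B3LYP-D3(BJ)/def2-SVP in the gas phase came out 2.0 kcal/mol too high, which counts as a hit.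

We can now walk away from the bare electronic energy, one term at a time. Zero-point energy is the vibrational energy that a molecule keeps even in its lowest vibrational state. With that term included, the saddle point shows a 16.9 kcal/mol barrier above the separated molecules, in electronic energy with zero-point energy at ωB97M-V/def2-TZVP//B3LYP-D3(BJ)/def2-SVP in the gas phase. Enthalpy brings a 16.3 kcal/mol barrier above the separated molecules, in enthalpy at ωB97M-V/def2-TZVP//B3LYP-D3(BJ)/def2-SVP in the gas phase. The step to free energy brings a 30.4 kcal/mol barrier above the separated molecules, in free energy (harmonic, 1 atm) at ωB97M-V/def2-TZVP//B3LYP-D3(BJ)/def2-SVP in the gas phase. Treating the low modes separately gives a 30.7 kcal/mol barrier above the separated molecules, in free energy (low modes after Grimme, 1 atm) at ωB97M-V/def2-TZVP//B3LYP-D3(BJ)/def2-SVP in the gas phase. The choice of standard state then leaves a 28.8 kcal/mol barrier above the separated molecules, in free energy (low modes after Grimme, 1 M) at ωB97M-V/def2-TZVP//B3LYP-D3(BJ)/def2-SVP in the gas phase.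

Up to here, every count began at the separated molecules. The two partners also form a complex, and that minimum at the reactant end of the path is a starting point of its own. From there the calculation shows a 22.0 kcal/mol barrier above the complex of the two partners, in electronic energy at ωB97M-V/def2-TZVP//B3LYP-D3(BJ)/def2-SVP in the gas phase. The same starting point yields a 24.0 kcal/mol barrier above the complex of the two partners, in free energy (low modes after Grimme, 1 M) at ωB97M-V/def2-TZVP//B3LYP-D3(BJ)/def2-SVP in the gas phase.

Last, let us see where the step leads. The path closes with a reaction energy that comes to -36.3 kcal/mol between the minima at the two ends of the path, in electronic energy at ωB97M-V/def2-TZVP//B3LYP-D3(BJ)/def2-SVP in the gas phase. The geometry calculation has a reaction energy that comes to -32.1 kcal/mol between the minima at the two ends of the path, in electronic energy at B3LYP-D3(BJ)/def2-SVP in the gas phase. The two sides show a reaction energy that comes to -46.3 kcal/mol between the separate, relaxed molecules of the two sides, in electronic energy at ωB97M-V/def2-TZVP//B3LYP-D3(BJ)/def2-SVP in the gas phase. The blind forecast of -30.0 kcal/mol for the reaction energy in electronic energy between the separate, relaxed molecules of the two sides at ωB97M-V/def2-TZVP//B3LYP-D3(BJ)/def2-SVP in the gas phase came out 16.3 kcal/mol too high.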